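`C[c:9]1[n:6][n:5][n:4](-c2cccc(C#N)c2)[n:7]1`

Notes to self on this one. A methyl group sits on C9, and N4 carries a phenyl ring with a cyano group meta to the ring nitrogen. The step as drawn: `C[c:9]1[n:6][n:5][n:4](-c2cccc(C#N)c2)[n:7]1>>C[C:9]#[N+:7][N-:4]c1cccc(C#N)c1.[N:6]#[N:5]`. The step drawn here, read from left to right, is a loss of dinitrogen from a 2,5-disubstituted tetrazole to a nitrile imine.

Start with the reactant, `C[c:9]1[n:6][n:5][n:4](-c2cccc(C#N)c2)[n:7]1`, which is drawn with no formal charges. Its five-membered ring runs C9, N6, N5, N4, N7 and back to C9: one carbon and four nitrogens. C9 and N4 are the only ring atoms with substituents; N5, N6 and N7 carry none. The neighbours of C9 are N6 and N7, and the neighbours of N4 are N5 and N7. So the methyl-bearing carbon and the aryl-bearing nitrogen are linked on one side through N7 alone and on the other side through the adjacent pair N6 and N5.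

Two ring bonds break: C9-N6 and N4-N5. These are exactly the two bonds that tie the N5 and N6 pair to the rest of the ring, so the ring is lost and that pair leaves as `[N:6]#[N:5]`, with N5-N6 drawn as a triple bond. The other product, `C[C:9]#[N+:7][N-:4]c1cccc(C#N)c1`, is an open chain. In it, C9 keeps its methyl group and C9-N7 is drawn as a triple bond. N7 stays attached to N4 and bears a formal positive charge, while N4 keeps its phenyl ring and bears a formal negative charge. The methyl group and the cyano group carry no labels, and both are drawn unchanged on the two sides.

Electronic energies in the gas phase, barriers from the minimum at the reactant end of the path; both levels on geometries from B3LYP-D3(BJ)/def2-SVP. This step's barrier reads 43.4 kcal/mol at M06-2X/def2-TZVP and 44.7 kcal/mol at ωB97M-V/def2-TZVP, a move by +1.3 kcal/mol. The 40 steps of its class computed alike show +1.3 kcal/mol in the median for that change, eight of ten between +0.4 kcal/mol and +1.5 kcal/mol: this step lies inside that span. For a next step of this class computed alike: add the class's median to the barrier at M06-2X/def2-TZVP and allow for 0.9 kcal/mol: so near the sum came to the barrier at ωB97M-V/def2-TZVP in eight of ten or more of these steps. Tried on this step: 44.7 kcal/mol expected, 44.7 kcal/mol found at ωB97M-V/def2-TZVP: off by 0.0 kcal/mol, inside the allowance.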